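Let us start with what is drawn on the board. In `CC(=O)[C:2](C)=[N+:1]=[N-:7]` the carbon C2 carries a methyl group and an acetyl group, and it is joined to N1, which is joined in turn to the terminal N7. The partner `[CH:3]#[CH:5]` has only hydrogens on C3 and C5. Two bonds form, C2-C3 and N7-C5, and that closes the ring of `CC(=O)[C@@:2]1(C)[N:1]=[N:7][CH:5]=[CH:3]1`, in which C2 has four substituents and the acetyl group stands on a saturated carbon. At the saddle point the reacting atoms make a ring of five atoms, with the acetyl carbonyl group s-trans to the reacting C2-N1 double bond.

What would one say before any energy is on the board? The forecaster reasoned that the acetyl group stabilises the diazo unit and weakens its donation into an unactivated alkyne. The barrier should therefore lie somewhat above that of a bare diazoalkane, and the methyl group on C2 was expected to add a little on top. For the reaction energy the forecaster reasoned that trading pi bonds for two new sigma bonds releases a lot of energy. It thought that the product gives up the conjugation between the acetyl group and the former dipole, so the release should be muted against the parent case.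

Now we need a convention for the energies: unless something else is named, an energy here is an electronic energy at ωB97M-V/def2-TZVP on geometries from B3LYP-D3(BJ)/def2-SVP in the gas phase, and a barrier is counted from the separated molecules. For this saddle point the calculation gives a barrier in electronic energy above the separated molecules at ωB97M-V/def2-TZVP//B3LYP-D3(BJ)/def2-SVP in the gas phase that comes to 16.0 kcal/mol. On the height of the climb, the blind forecast of 19.0 kcal/mol for the barrier in electronic energy above the separated molecules at ωB97M-V/def2-TZVP//B3LYP-D3(BJ)/def2-SVP in the gas phase came out 3.0 kcal/mol too high. The product side comes with a reaction energy of -50.1 kcal/mol in electronic energy between the separate, relaxed molecules of the two sides at ωB97M-V/def2-TZVP//B3LYP-D3(BJ)/def2-SVP in the gas phase. The blind forecast of -33.0 kcal/mol for the reaction energy in electronic energy between the separate, relaxed molecules of the two sides at ωB97M-V/def2-TZVP//B3LYP-D3(BJ)/def2-SVP in the gas phase came out 17.1 kcal/mol too high.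

We keep the geometries and change only the level. Side by side, the barrier in electronic energy above the separated molecules in the gas phase, always with the saddle point and the minima on both sides as optimised at B3LYP-D3(BJ)/def2-SVP, comes to 12.8 kcal/mol at B3LYP-D3(BJ)/def2-SVP, 17.3 kcal/mol at B3LYP/6-31G(d), 13.8 kcal/mol at PBE0-D3(BJ)/def2-TZVP, 18.3 kcal/mol at ωB97X-D/def2-TZVP and 16.0 kcal/mol at ωB97M-V/def2-TZVP. Two of the shifts we can write next to the list. Set against B3LYP-D3(BJ)/def2-SVP, B3LYP/6-31G(d)//B3LYP-D3(BJ)/def2-SVP raises the barrier, counted from the separated molecules, by 4.6 kcal/mol, both in electronic energy in the gas phase. And for the other one, set against B3LYP-D3(BJ)/def2-SVP, ωB97X-D/def2-TZVP//B3LYP-D3(BJ)/def2-SVP raises the barrier, counted from the separated molecules, by 5.5 kcal/mol, both in electronic energy in the gas phase.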